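In `COC(=O)[C:7](C#N)=[N+:1]=[N-:2].C[C:4]#[C:6]Br>>COC(=O)[C@@:7]1(C#N)[N:1]=[N:2][C:4](C)=[C:6]1Br`, the carbon C7 of the diazo compound carries a methyl ester group and a cyano group, and a double bond joins it to N1. N1 bears a formal positive charge, and a second double bond joins it to the terminal N2, which bears a formal negative charge. C7, N1 and N2 thus make up a chain of three atoms with a carbon at one end and a nitrogen at the other. The ester carbon and the cyano carbon are both bonded directly to C7, so neither group stands on the nitrogen end. The other molecule is a short alkyne: a triple bond joins C4 to C6, C4 carries a methyl group and C6 carries a bromine atom. The two ends of the triple bond carry different groups, and the two ends of the chain differ as well. The reaction as drawn joins C7 to C6, the carbon with the bromine, and N2 to C4, the carbon with the methyl group. C7-C6 and N2-C4 form in the same step, C7-N1 drops to a single bond, and C6-C4 drops to a double bond. Every atom of both reactants stays in the product, which is a five-membered ring of C7, N1, N2, C4 and C6 with no formal charges. That ring holds two double bonds, N1-N2 and C6-C4, linked through the new N2-C4 bond. C7 has three neighbours in the diazo compound and four in the product, where it is a stereocentre bearing the ester group, the cyano group, N1 and C6. In the transition state of the step the ester carbonyl group is s-cis to the reacting C7-N1 double bond, and the reacting atoms form a ring of five atoms.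

Energies are electronic, at B3LYP-D3(BJ)/def2-SVP; the barrier is counted from the complex of the two partners; each number in a solvent rests on single points at the gas-phase geometries and is set against the gas phase; 0.5 kcal/mol or less counts as about the same. The calculation gives the step a barrier of 25.4 kcal/mol in the gas phase. For acetonitrile, the conductor-like model raises the barrier by 0.7 kcal/mol; SMD lowers it by 0.2 kcal/mol: the second counts as about the same as in the gas phase. For toluene, the conductor-like model raises the barrier by 0.4 kcal/mol; SMD lowers it by 0.5 kcal/mol: both count as about the same as in the gas phase. Acetonitrile and toluene leave the barrier about where the other does, 0.3 kcal/mol apart, both in the conductor-like model. By charge is meant the IAO charge. The labelled atoms are, as drawn, the chain C7, N1 and N2 and the alkyne carbons C4 and C6; at them C7-C6 and N2-C4 form, C7-N1 drops to a single bond, C6-C4 drops to a double bond, and N1-N2 is drawn as a double bond on both sides of the arrow. Signs aside, the labelled atoms bear 0.22 e less charge at the transition state than at the reactant end of the path. In every 100 steps computed alike whose labelled atoms bear over 0.10 e less charge, signs aside, at the transition state, acetonitrile in the conductor-like model lowers the barrier in 31, raises it in 33 and leaves it about the same in 36: this step belongs to the 33 with the higher barrier; in SMD acetonitrile leaves this step's barrier about the same.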